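Notes to self: one rearrangement, four paths. Start from the drawing, `CO[C@@H:4]([CH:8]=[CH2:6])[CH2:7][C:5](OC)=[CH2:2]`. C4 carries a methoxy group and a hydrogen, plus two carbon arms: a vinyl group, with C8 joined to the terminal C6, and the methylene C7. C7 links C4 to C5. C5 carries the second methoxy group and has a double bond to the terminal methylene C2. Reading along the chain gives C6, C8, C4, C7, C5, C2: six carbons in a row with a double bond at each end.

The change as drawn is `CO[C@@H:4]([CH:8]=[CH2:6])[CH2:7][C:5](OC)=[CH2:2]>>CO/[CH:4]=[CH:8]/[CH2:6][CH2:2][C:5](OC)=[CH2:7]`. C6-C2 forms and C4-C7 breaks. C8-C4 rises to a double bond and C7-C5 rises to a double bond, while C6-C8 drops to a single bond and C5-C2 drops to a single bond. The reacting atoms form a ring of six atoms at the transition state.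

All four paths make and break these same bonds. What differs is the name: boat E-alkene, boat Z-alkene, chair Z-alkene, chair E-alkene. Boat and chair say how the six atoms of that ring lie at the saddle point, roughly as in those forms of cyclohexane. The E-alkene paths end at `[CH2:7]=[C:5]([CH2:2][CH2:6]/[CH:8]=[CH:4]/OC)OC` and the Z-alkene paths at `[CH2:7]=[C:5]([CH2:2][CH2:6]/[CH:8]=[CH:4]\OC)OC`. The boat Z-alkene path is drawn from the opposite configuration at C4, `C=C[C@H](CC(=C)OC)OC`. This is just the mirror image of the first drawing, and either enantiomer can take any of the paths.

From the structures one would expect the shape of the ring and the place of the methoxy group on C4 to decide the ranking. The forecaster reasoned that a chair would keep the two partial bonds staggered. It reasoned that a boat would bring eclipsing and repulsion between the middle carbons of the two allyl halves. The forecaster expected that both chair paths would lie below both boat paths. The E-alkene should arise with that methoxy group pointing outward into the roomier position. The Z-alkene should need it pointing inward, against a hydrogen atom and the other methoxy group across the ring in a chair. In a boat the forecaster mistook that position for a flagpole and so thought it would be worse still; the flagpole positions are in fact on the middle carbons, C8 and C5. The forecaster expected that the barriers would rise from the chair E-alkene path to the chair Z-alkene path, then the boat E-alkene path, then the boat Z-alkene path.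

Unless something else is named, barriers are counted from the reactant at its lowest located minimum and given in electronic energy, in the gas phase, at ωB97M-V/def2-TZVP//B3LYP-D3(BJ)/def2-SVP. The four barriers: the blind forecast that the barriers would rise in the order the chair E-alkene path, the chair Z-alkene path, the boat E-alkene path and the boat Z-alkene path holds as far as the calculation tells them apart: in rising order of the barrier in electronic energy above the reactant at its lowest located minimum at ωB97M-V/def2-TZVP//B3LYP-D3(BJ)/def2-SVP in the gas phase: the chair E-alkene path, 41.7 kcal/mol, and the chair Z-alkene path, 42.0 kcal/mol, about the same; the boat E-alkene path, 46.0 kcal/mol; the boat Z-alkene path, 47.3 kcal/mol.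

Between the two chairs, the barrier in electronic energy above the reactant at its lowest located minimum at ωB97M-V/def2-TZVP//B3LYP-D3(BJ)/def2-SVP in the gas phase of the chair Z-alkene path and that of the chair E-alkene path lie 0.3 kcal/mol apart, which counts as about the same. The chair E-alkene path and the chair Z-alkene path lie too close to name a winner. Across the two shapes, the barrier in electronic energy above the reactant at its lowest located minimum at ωB97M-V/def2-TZVP//B3LYP-D3(BJ)/def2-SVP in the gas phase of the chair E-alkene path lies 4.3 kcal/mol below that of the boat E-alkene path. For the other boat, the barrier in electronic energy above the reactant at its lowest located minimum at ωB97M-V/def2-TZVP//B3LYP-D3(BJ)/def2-SVP in the gas phase of the chair E-alkene path lies 5.6 kcal/mol below that of the boat Z-alkene path. As a second look at the chairs, the chair E-alkene path has a 35.0 kcal/mol barrier in electronic energy above the reactant at its lowest located minimum at B3LYP-D3(BJ)/def2-SVP in the gas phase on the chair E-alkene path. Next to it, the chair Z-alkene path has a 34.1 kcal/mol barrier in electronic energy above the reactant at its lowest located minimum at B3LYP-D3(BJ)/def2-SVP in the gas phase on the chair Z-alkene path.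

Now the saddle points themselves. For the charges further down, charges are IAO charges and bond orders are Wiberg bond orders in the IAO basis, at B3LYP-D3(BJ)/def2-SVP. The transition state is central in all four paths. Taking the boats, C4-C7 at the transition state of the boat E-alkene path, 2.16 Å, is shorter than C6-C2, 2.25 Å. C6-C2 at the transition state of the boat Z-alkene path, 2.23 Å, and C4-C7, 2.24 Å, are about the same. Over to the chairs, C6-C2 at the transition state of the chair E-alkene path, 2.17 Å, is longer than C4-C7, 2.03 Å. C6-C2 at the transition state of the chair Z-alkene path, 2.14 Å, and C4-C7, 2.14 Å, are about the same.

Charges at the terminal carbon of the old double bond: the boats show -0.32 e on C2 at the transition state of the boat E-alkene path and -0.35 e on C2 at the transition state of the boat Z-alkene path. The chairs show -0.31 e on C2 at the transition state of the chair E-alkene path and -0.34 e on C2 at the transition state of the chair Z-alkene path.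

For the bond that breaks, in rising order of the length of C4-C7 at the transition state: the chair E-alkene path, 2.03 Å; the chair Z-alkene path, 2.14 Å, and the boat E-alkene path, 2.16 Å, about the same; the boat Z-alkene path, 2.24 Å. Does the C4-C7 distance at the transition state go along with the barrier?

Among the four paths, in every pair that differs in both, the lower barrier in electronic energy above the reactant at its lowest located minimum at ωB97M-V/def2-TZVP//B3LYP-D3(BJ)/def2-SVP in the gas phase goes with the shorter C4-C7 distance at the transition state; in one further pair the barrier differs though that distance does not.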